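The groups on and next to the reacting atoms can be read off the reaction as drawn: `CN(C)[C:1](=[CH2:4])[CH2:2][N+:7](C)(C)[O-:3]>>CN(C)[C:1]([CH2:4][O:3][N:7](C)C)=[CH2:2]`. As drawn, from left to right, this step is a [2,3]-Meisenheimer rearrangement of an allylic amine oxide. C1 carries a dimethylamino group and is joined by a double bond to C4, a methylene end, and by a single bond to C2. C2 is a methylene carbon that stands between C1 and N7. N7 bears two methyl groups and O3, with a formal positive charge on N7 and a formal negative charge on O3, and the reactant as a whole is neutral. C4 and C2 each bear two hydrogens and no further substituent. Between these atoms, C4-O3 forms as a new bond, and C2-N7 breaks. C1-C2 rises to a double bond, and C4-C1 drops to a single bond. In the product `[CH2:2]=[C:1]([CH2:4][O:3][N:7](C)C)N(C)C`, O3 links C4 to N7, neither atom bears a formal charge, and C2 is the methylene end of the alkene. Each barrier stands above the reactant at its lowest located minimum; the structures are the gas-phase ones throughout, and a solvent model is laid on them in single-point calculations; all barriers rest on electronic energies from B3LYP-D3(BJ)/def2-SVP. In the gas phase this step's barrier is 16.5 kcal/mol; in a conductor-like polarizable continuum model of toluene it is 19.3 kcal/mol, and the shift is +2.8 kcal/mol. Across the 91 steps counted in this class, the shifts centre on a median of +2.4 kcal/mol, with eight of ten inside +1.1 kcal/mol to +3.1 kcal/mol; this step belongs to those counted and lies within that span. With a further step of the class in view, its barrier in the gas phase plus 2.4 kcal/mol stands for the one in the conductor-like model of toluene; the margin on that is 1.3 kcal/mol (so far does the span reach from its median); the margin speaks of the shift alone and leaves open whether the continuum model is right; with 1.3 kcal/mol of margin on 2.4 kcal/mol, eight cases of ten share the sign of the shift, while its size runs from +1.1 kcal/mol to +3.1 kcal/mol: which way is settled, how far is not. Carried out on this step, the rule gives 16.5 kcal/mol plus 2.4 kcal/mol, that is 18.9 kcal/mol, while the conductor-like model of toluene gives 19.3 kcal/mol, so that 0.4 kcal/mol lies between the two, inside the margin; without the 2.4 kcal/mol of the rule the gap is 2.8 kcal/mol. B3LYP-D3(BJ)/def2-SVP puts this step's gas-phase barrier too low: on the same geometries ωB97M-V/def2-TZVP gives 26.5 kcal/mol.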